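In `CC[C:8]#[N+:7][N-:3]C.N#C/[CH:6]=[CH:1]/C#N>>CC[C:8]1=[N:7][N:3](C)[C@H:1](C#N)[C@H:6]1C#N`, the bonds to be made are C8-C6 and N3-C1, and the bonds that lose order are the triple bond C8-N7 and the double bond C6-C1. The step drawn here, read from left to right, is a 1,3-dipolar cycloaddition of a nitrile imine to an alkene. The nitrile imine, `CC[C:8]#[N+:7][N-:3]C`, is an open chain of three reacting atoms: C8, N7 and N3. C8 carries an ethyl group and is drawn with a triple bond to N7, which bears a formal positive charge. N3 bears a formal negative charge and a methyl group, and a single bond links it to N7. The alkene, `N#C/[CH:6]=[CH:1]/C#N`, is fumaronitrile. Its double bond joins C6 and C1, each of these carbons holds one hydrogen and one cyano group, and the two cyano groups stand trans across C6-C1 as drawn. The two molecules join end to end: C8 of the chain bonds to C6 of the alkene, and N3 bonds to C1. C8-N7 drops to a double bond. C6-C1 drops to a single bond. N7-N3 is drawn as a single bond on both sides of the arrow. The product, `CC[C:8]1=[N:7][N:3](C)[C@H:1](C#N)[C@H:6]1C#N`, carries no formal charge and holds a new five-membered ring of C8, N7, N3, C1 and C6. Within it, C8 bears the ethyl group, N3 the methyl group, and C1 and C6 are now stereocentres, each with its hydrogen and its cyano group. Gas phase, electronic energies, barriers from the complex of the two partners; the geometries come from B3LYP-D3(BJ)/def2-SVP. A complex of the two molecules lies 9.3 kcal/mol below them at B3LYP-D3(BJ)/def2-SVP, and the saddle point 6.6 kcal/mol below them: counted from the separated molecules the barrier would be negative, so the barriers here count from the complex. One caution: in a basis of this size each partner borrows the other's basis functions once the two are close, which lowers the complex and the transition state by a few kcal/mol against the separated molecules (basis-set superposition). This step's barrier is 2.7 kcal/mol at B3LYP-D3(BJ)/def2-SVP and 3.6 kcal/mol at ωB97M-V/def2-TZVP: it moves by +0.9 kcal/mol. The class's own record, 285 steps computed alike: a median move of +1.8 kcal/mol, eight of ten from +0.5 kcal/mol to +3.1 kcal/mol: this step lies inside that span. The barrier at B3LYP-D3(BJ)/def2-SVP with the class's median added came within 1.3 kcal/mol of the barrier at ωB97M-V/def2-TZVP in eight of ten or more of these steps: allow for as much on a next step of the class. For this step the sum is 4.5 kcal/mol and the barrier at ωB97M-V/def2-TZVP 3.6 kcal/mol: 0.9 kcal/mol apart, within the allowance; with nothing added the two barriers lie 0.9 kcal/mol apart; this step is one of the 285 steps counted.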